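`OC[C@@H:2](O)[C:1]#[N:6]`

Let us start at the board with the two bonds that change: C2-N6 forms and C2-C1 breaks. Which other reactions change the same two bonds, and what can they tell us about this one before we look at its own numbers? We hold that question while we read the drawings.

The reactant is `OC[C@@H:2](O)[C:1]#[N:6]`. C2 is a stereocentre that carries a hydroxyl group, a hydroxymethyl arm and the cyano group, and it is joined to that cyano group through C1. C1 and N6 are triply bonded. The product is `OC[C@@H:2](O)[N+:6]#[C-:1]`. Now C2 is joined to N6, the triple bond between C1 and N6 is still drawn, N6 bears a formal positive charge and C1 a formal negative one. So the two-atom unit has turned round on C2: a nitrile has become an isonitrile, and the rest of the skeleton is drawn unchanged. C2, C1 and N6 are the reacting atoms, and at the transition state they form a ring of three atoms.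

How high is the saddle point of such a turn? To fix our terms, what follows is electronic energy at ωB97M-V/def2-TZVP on geometries from B3LYP-D3(BJ)/def2-SVP in the gas phase wherever nothing else is named, with each barrier counted from the minimum at the reactant end of the path. For this molecule we get a barrier of 50.9 kcal/mol in electronic energy above the minimum at the reactant end of the path at ωB97M-V/def2-TZVP//B3LYP-D3(BJ)/def2-SVP in the gas phase. Where does the isonitrile end up against the nitrile? The two ends of the path are separated by a reaction energy of 15.3 kcal/mol in electronic energy between the minima at the two ends of the path at ωB97M-V/def2-TZVP//B3LYP-D3(BJ)/def2-SVP in the gas phase. As for where the saddle point lies along the way, the transition state is central.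

Now we come back to the opening question. What makes a set of reactions one class with ours?

The members of the class share this much: C2-N6 forms, and C2-C1 breaks, from one reactant molecule, in the data set of Grambow, Pattanaik and Green, computed anew at B3LYP-D3(BJ)/def2-SVP. Nothing else is shared by rule. The numbers of the class are counted over 49 of the reactions of this class from the data set of Grambow, Pattanaik and Green that we have computed anew, drawn by lot, each with a path of our own that joins its two ends.

What does that set give as its anchor? We read off a median barrier of the class of 58.4 kcal/mol in electronic energy above the minimum at the reactant end of the path. Toward the upper end of the spread stands a 90th-percentile barrier of the class of 62.9 kcal/mol. The energy change across the set is summarised by a median reaction energy of the class of 20.3 kcal/mol in electronic energy.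

How does the card do for our molecule when our molecule is left out of the count? Here the class card's estimate of 58.4 kcal/mol for the barrier in electronic energy above the minimum at the reactant end of the path at ωB97M-V/def2-TZVP//B3LYP-D3(BJ)/def2-SVP in the gas phase, made without this reaction, came out 7.5 kcal/mol too high. What is the card's own record of misses? It carries a mean absolute error of 6.3 kcal/mol for the card's own estimate of the barrier in electronic energy (the median of the other members), each member left out in turn.

The lengths are left. How long are the two changing bonds at the saddle points of the set? We find a median C2-N6 length of 1.85 Å at the transition states of the class, with a 10th-percentile C2-N6 length of 1.74 Å, and for the other bond a median C2-C1 length of 1.80 Å. Used as forecasts for our case, the class card's estimate of 1.85 Å for C2-N6 at the transition state, made without this reaction, came out 0.26 Å too short. Likewise, the class card's estimate of 1.80 Å for C2-C1 at the transition state, made without this reaction, came out 0.20 Å too short. The optimised saddle point of our own reaction has C2-N6 at 2.11 Å and C2-C1 at 2.00 Å at the transition state.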